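`F/[CH:6]=[CH:9]/[CH:1]=[CH2:3].c1cncc(C[CH:7]=[O:4])c1`

What is the barrier of this step, when the calculation offers so many numbers for one saddle point?

Start with the bonds: C6-C7 and C3-O4 form, in the step drawn as `F/[CH:6]=[CH:9]/[CH:1]=[CH2:3].c1cncc(C[CH:7]=[O:4])c1>>F[C@H:6]1[CH:9]=[CH:1][CH2:3][O:4][C@H:7]1Cc1cccnc1`. Read off the drawing, C7-O4, C6-C9 and C1-C3 each drop to a single bond, and C9-C1 rises to a double bond. The step drawn here, read from left to right, is a hetero-Diels-Alder reaction of a diene with a heterodienophile. The drawn product holds a ring of six atoms, closed through O4, with the fluorine on C6 and the pyridylmethyl group on C7. The transition state is endo, and its reacting atoms form a ring of six atoms.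

The structures pose plain questions. How high does the saddle point stand above the two separated molecules? How far does that figure move with the kind of energy, and how far with the level?

Here the level is ωB97M-V/def2-TZVP//B3LYP-D3(BJ)/def2-SVP in the gas phase, energies are told in electronic energy and a barrier is measured from the separated molecules, save where something else is named. For this step the calculation arrives at a barrier that comes to 23.9 kcal/mol above the separated molecules, in electronic energy at ωB97M-V/def2-TZVP//B3LYP-D3(BJ)/def2-SVP in the gas phase.

That is the bare electronic energy, and other kinds of energy stand beside it. Zero-point energy is the vibrational energy that a molecule holds even in its lowest vibrational state. With that term the step shows a barrier that comes to 26.4 kcal/mol above the separated molecules, in electronic energy with zero-point energy at ωB97M-V/def2-TZVP//B3LYP-D3(BJ)/def2-SVP in the gas phase. Enthalpy comes next, with a barrier that comes to 25.2 kcal/mol above the separated molecules, in enthalpy at ωB97M-V/def2-TZVP//B3LYP-D3(BJ)/def2-SVP in the gas phase. Free energy follows, and the step stands at a barrier that comes to 40.2 kcal/mol above the separated molecules, in free energy (harmonic, 1 atm) at ωB97M-V/def2-TZVP//B3LYP-D3(BJ)/def2-SVP in the gas phase. Low modes can be treated another way, and that version gives a barrier that comes to 40.8 kcal/mol above the separated molecules, in free energy (low modes after Grimme, 1 atm) at ωB97M-V/def2-TZVP//B3LYP-D3(BJ)/def2-SVP in the gas phase. The standard state is the remaining choice. For the harmonic treatment it brings a barrier that comes to 38.3 kcal/mol above the separated molecules, in free energy (harmonic, 1 M) at ωB97M-V/def2-TZVP//B3LYP-D3(BJ)/def2-SVP in the gas phase. For the treatment of low modes it brings a barrier that comes to 38.9 kcal/mol above the separated molecules, in free energy (low modes after Grimme, 1 M) at ωB97M-V/def2-TZVP//B3LYP-D3(BJ)/def2-SVP in the gas phase.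

Now keep the geometries fixed and change only the level. With the saddle point and the minima on both sides kept as optimised at B3LYP-D3(BJ)/def2-SVP, the barrier in electronic energy above the separated molecules in the gas phase comes to 17.1 kcal/mol at B3LYP-D3(BJ)/def2-SVP, 16.2 kcal/mol at B3LYP-D3(BJ)/6-31G(d), 24.0 kcal/mol at M06-2X/def2-TZVP, 19.5 kcal/mol at PBE0-D3(BJ)/def2-TZVP and 23.9 kcal/mol at ωB97M-V/def2-TZVP. Each other level can be set against the geometry's own. In the first comparison, going from B3LYP-D3(BJ)/def2-SVP to B3LYP-D3(BJ)/6-31G(d)//B3LYP-D3(BJ)/def2-SVP, in electronic energy in the gas phase, moves the barrier, counted from the separated molecules, by 0.9 kcal/mol: the two values count as about the same. In the second, going from B3LYP-D3(BJ)/def2-SVP to PBE0-D3(BJ)/def2-TZVP//B3LYP-D3(BJ)/def2-SVP, in electronic energy in the gas phase, raises the barrier, counted from the separated molecules, by 2.4 kcal/mol. In the third, going from B3LYP-D3(BJ)/def2-SVP to M06-2X/def2-TZVP//B3LYP-D3(BJ)/def2-SVP, in electronic energy in the gas phase, raises the barrier, counted from the separated molecules, by 6.9 kcal/mol.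

Where does the step lead? The step has a reaction energy of -19.4 kcal/mol between the minima at the two ends of the path, in electronic energy at B3LYP-D3(BJ)/def2-SVP in the gas phase. The path has a reaction energy of -20.8 kcal/mol between the minima at the two ends of the path, in electronic energy at ωB97M-V/def2-TZVP//B3LYP-D3(BJ)/def2-SVP in the gas phase.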